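The forecaster thought at once of a dipole closing a ring with an alkene. The whole change, with labels on the reacting atoms, is `[CH2:4]=[N+:7]=[N-:2].O=[N+]([O-])/[CH:9]=[CH:5]/C1CC1>>O=[N+]([O-])[C@H:9]1[CH2:4][N:7]=[N:2][C@@H:5]1C1CC1`. As drawn, C4 is a methylene carbon joined to N7, and N7 is joined to the terminal nitrogen N2. In the alkene, C9 carries the nitro group and C5 carries the cyclopropyl ring. C4-C9 forms and N2-C5 forms, and the product holds a new five-membered ring beside the cyclopropyl ring.

Which molecule goes by which name? Partner A is `[CH2:4]=[N+:7]=[N-:2]`, which bears N2, C4 and N7, and partner B is `O=[N+]([O-])/[CH:9]=[CH:5]/C1CC1`, which bears C5 and C9.

What did the forecaster make of the way the two ends are paired? The forecaster reasoned that the nitro group would pull density out of the double bond and leave C5 as the electrophilic end. It thought that the cyclopropyl group on C5 would give some of that density back. The forecaster judged C4 to be the nucleophilic end of the dipole, so it expected the natural pairing to join C4 with C5. The pairing under study was, to the forecaster, the electronically poorer one. It therefore expected the barrier to stand above that of the other pairing, and it expected the dipole's reactivity and the nitro group's pull to keep the barrier moderate.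

How did it picture the geometry? The forecaster argued that C4 would remain the better donor and that C9 could pass arriving density on to the nitro group. The carbon-carbon contact was therefore expected to be the shorter of the two. The forecaster thought that N2 would be the weaker nucleophile and that the cyclopropyl group on C5 would stand in its way, so it expected N2-C5 to be the longer contact. It pictured both bonds as stretched yet substantially made, and it guessed that the transition state would sit centrally on the path.

Now the calculation, beginning with the overall shape of the saddle point. There the reacting atoms form a ring of five atoms, and the path runs in one stage.

How close have C4 and C9 come? The optimised saddle point has a C4-C9 distance of 2.21 Å at the transition state. The forecast of 2.20 Å for C4-C9 came out 0.01 Å too short, which counts as a hit.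

And the nitrogen end? The same structure shows an N2-C5 distance of 2.19 Å. On this second contact, the forecast of 2.40 Å for N2-C5 came out 0.21 Å too long.

What do these distances mean in terms of bonding? A word on the measures is needed here: the charges are IAO charges and the bond orders are of Wiberg's kind, in the IAO basis, at B3LYP-D3(BJ)/def2-SVP. By these measures, the bond order of C4-C9 at the transition state, 0.35, and that of N2-C5, 0.34, are about the same. The bonds inside the two partners have shifted as well: the analysis finds C4-N7 with a bond order of 1.32 at the transition state, C9-C5 with a bond order of 1.46 and N7-N2 with a bond order of 2.26.

Does charge pass between the two molecules? In the calculation, partner A has given up 0.13 e of charge at the transition state.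

How high is the climb? The convention comes before any energy: barriers are counted from the complex of the two partners; unless something else is named they are given in electronic energy, in the gas phase, at ωB97M-V/def2-TZVP//B3LYP-D3(BJ)/def2-SVP. A split of the energy at the geometry level is available, counted from the separated molecules: the 20.2 kcal/mol of electronic energy to distort partner A, the 8.8 kcal/mol of electronic energy to distort partner B and the electronic interaction energy of -18.3 kcal/mol between them add up to the barrier of 10.7 kcal/mol in electronic energy above the separated molecules at B3LYP-D3(BJ)/def2-SVP in the gas phase. From the complex, the calculation gives a barrier in electronic energy above the complex of the two partners at ωB97M-V/def2-TZVP//B3LYP-D3(BJ)/def2-SVP in the gas phase that comes to 18.7 kcal/mol. The blind forecast of 13.0 kcal/mol for the barrier in electronic energy above the complex of the two partners at ωB97M-V/def2-TZVP//B3LYP-D3(BJ)/def2-SVP in the gas phase came out 5.7 kcal/mol too low.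

What lies on the far side of the saddle point? The ring closure ends with a reaction energy in electronic energy between the minima at the two ends of the path at ωB97M-V/def2-TZVP//B3LYP-D3(BJ)/def2-SVP in the gas phase that comes to -32.5 kcal/mol.

Where on the path does the saddle point stand? Counted over both new bonds, the two forming bonds have made 35% of their change in bond order on average at the transition state. As to its position, the blind forecast that the transition state would be central does not hold: the transition state is early.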